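We have four bonds to deal with in `O=C1[O:2][CH2:1][C@@H:8]1[OH:4]>>O=C1[O:2][C@@H:8]1[CH2:1][OH:4]`. O4-C1 forms and C8-O2 forms; C1-O2 breaks and O4-C8 breaks. Let us read the two sides off the board. On the left the carbonyl carbon, O2, C1 and C8 make a four-membered ring, C1 is a methylene carbon, and C8 carries the hydroxyl oxygen O4. On the right the carbonyl carbon, O2 and C8 make a three-membered ring, and C8 carries a side chain in which C1 is bonded to O4. The two oxygens have exchanged their carbons. At the saddle point the reacting atoms O4, C1, O2 and C8 form a ring of four atoms.

We take that saddle point and the minima on both sides as optimised at B3LYP-D3(BJ)/def2-SVP in gas phase; each of the other levels on our list is a single point on those geometries. Two questions stand open. How high is the saddle point above the reactant end? And what happens to that number when we change the level?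

Let us fix our convention: barriers are counted from the minimum at the reactant end of the path; unless something else is named they are given in electronic energy, in the gas phase, at B3LYP-D3(BJ)/def2-SVP.

We begin with the dispersion term. At B3LYP-D3(BJ)/def2-SVP, in electronic energy, the D3(BJ) dispersion term moves the barrier, counted from the minimum at the reactant end of the path, by 0.2 kcal/mol, which counts as about the same. Now we turn to the next name on the board. Going from B3LYP-D3(BJ)/def2-SVP to M06-2X/def2-TZVP//B3LYP-D3(BJ)/def2-SVP, in electronic energy in the gas phase, raises the barrier, counted from the minimum at the reactant end of the path, by 2.9 kcal/mol. The last name on our list gets a line of its own. Going from B3LYP-D3(BJ)/def2-SVP to ωB97M-V/def2-TZVP//B3LYP-D3(BJ)/def2-SVP, in electronic energy in the gas phase, moves the barrier, counted from the minimum at the reactant end of the path, by 0.6 kcal/mol, which counts as about the same.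

Now for the barriers themselves, in the same order. The calculation gives a barrier in electronic energy above the minimum at the reactant end of the path at B3LYP-D3(BJ)/def2-SVP in the gas phase that comes to 71.0 kcal/mol. Beside it we write a barrier in electronic energy above the minimum at the reactant end of the path at B3LYP/def2-SVP//B3LYP-D3(BJ)/def2-SVP in the gas phase that comes to 71.3 kcal/mol. The next line on the board carries a barrier in electronic energy above the minimum at the reactant end of the path at M06-2X/def2-TZVP//B3LYP-D3(BJ)/def2-SVP in the gas phase that comes to 74.0 kcal/mol. The column closes with a barrier in electronic energy above the minimum at the reactant end of the path at ωB97M-V/def2-TZVP//B3LYP-D3(BJ)/def2-SVP in the gas phase that comes to 71.7 kcal/mol.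

One more question remains for the board: how far apart do the two ends of the path lie? We start from the geometry's own level, with a reaction energy of 19.4 kcal/mol in electronic energy between the minima at the two ends of the path at B3LYP-D3(BJ)/def2-SVP in the gas phase. Beside it we write a reaction energy of 19.1 kcal/mol in electronic energy between the minima at the two ends of the path at B3LYP/def2-SVP//B3LYP-D3(BJ)/def2-SVP in the gas phase. The next line carries a reaction energy of 18.6 kcal/mol in electronic energy between the minima at the two ends of the path at M06-2X/def2-TZVP//B3LYP-D3(BJ)/def2-SVP in the gas phase. The column closes with a reaction energy of 20.1 kcal/mol in electronic energy between the minima at the two ends of the path at ωB97M-V/def2-TZVP//B3LYP-D3(BJ)/def2-SVP in the gas phase.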